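The reacting atoms form a ring of six at the saddle point of the step `C[C:3]1=[CH:9][CH:4]=[CH:5]CC1.COC(=O)[C:6]#[C:1]C>>COC(=O)[C:6]1=[C:1](C)[C@H:5]2CC[C@:3]1(C)[CH:9]=[CH:4]2`: C3, C9, C4, C5, C1 and C6. The left-hand molecule, `C[C:3]1=[CH:9][CH:4]=[CH:5]CC1`, is a six-membered ring with a methyl group on C3; its double bonds are C3-C9 and C4-C5, joined through C9-C4, and two methylene groups lead from C5 back to C3. The other molecule, `C[C:1]#[C:6]C(=O)OC`, carries the ester group on C6 and a methyl group on C1, the two ends of the triple bond C6-C1. Two bonds form, C3-C6 and C5-C1. C3-C9 and C4-C5 each drop to a single bond, C9-C4 rises to a double bond, and C6-C1 is drawn triple on the left and double on the right. In the product, `COC(=O)[C:6]1=[C:1](C)[C@@H:5]2[CH:4]=[CH:9][C@@:3]1(C)CC2`, three bridges link C3 and C5: C6-C1, C9-C4 and the two methylene groups.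

As drawn, from left to right, this step is a Diels-Alder reaction with an alkyne as the dienophile. Turning an acyl group about its bond to the alkyne carbon can give more than one saddle point, and this record holds one, so its barrier is not shown to be the lowest; in a check of twelve reactions of ester and ketone alkynes (b3lyp-d3bj with def2-svp, three starts each, one group turned) two or three were found, the next about as high as the lowest on ten.

The saddle point and the minima on both sides were optimised at B3LYP-D3(BJ)/def2-SVP in the gas phase, and every other level here is a single point on those geometries. How high is the barrier at the geometry's own level, and how far does the number differ from one level to the next? What becomes of the reaction energy?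

Unless the sentence names something else, read every energy as electronic energy at B3LYP-D3(BJ)/def2-SVP in the gas phase and every barrier as measured from the separated molecules. The climb to the saddle point comes out as a 12.7 kcal/mol barrier at B3LYP-D3(BJ)/def2-SVP in the gas phase, in electronic energy, above the separated molecules. Between the two ends of the path, the calculation reports a reaction energy of -50.4 kcal/mol at B3LYP-D3(BJ)/def2-SVP in the gas phase, in electronic energy, between the separate, relaxed molecules of the two sides.

Two of the other levels share one basis set, and they come next. The calculation gives a 24.1 kcal/mol barrier at B3LYP/6-31G(d)//B3LYP-D3(BJ)/def2-SVP in the gas phase, in electronic energy, above the separated molecules. The matching figure for the whole step is a reaction energy of -38.2 kcal/mol at B3LYP/6-31G(d)//B3LYP-D3(BJ)/def2-SVP in the gas phase, in electronic energy, between the separate, relaxed molecules of the two sides. Going from B3LYP-D3(BJ)/def2-SVP to B3LYP/6-31G(d)//B3LYP-D3(BJ)/def2-SVP, in electronic energy in the gas phase, raises the barrier, counted from the separated molecules, by 11.4 kcal/mol.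

The companion single point on that basis set yields an 11.8 kcal/mol barrier at B3LYP-D3(BJ)/6-31G(d)//B3LYP-D3(BJ)/def2-SVP in the gas phase, in electronic energy, above the separated molecules. For the whole step it has a reaction energy of -50.4 kcal/mol at B3LYP-D3(BJ)/6-31G(d)//B3LYP-D3(BJ)/def2-SVP in the gas phase, in electronic energy, between the separate, relaxed molecules of the two sides. Going from B3LYP-D3(BJ)/def2-SVP to B3LYP-D3(BJ)/6-31G(d)//B3LYP-D3(BJ)/def2-SVP, in electronic energy in the gas phase, moves the barrier, counted from the separated molecules, by 0.9 kcal/mol: the two values count as about the same.

The two remaining single points share a basis set of their own and differ in functional. One of them places the saddle point at a 20.0 kcal/mol barrier at M06-2X/def2-TZVP//B3LYP-D3(BJ)/def2-SVP in the gas phase, in electronic energy, above the separated molecules. Its figure for the whole step is a reaction energy of -46.3 kcal/mol at M06-2X/def2-TZVP//B3LYP-D3(BJ)/def2-SVP in the gas phase, in electronic energy, between the separate, relaxed molecules of the two sides. Going from B3LYP-D3(BJ)/def2-SVP to M06-2X/def2-TZVP//B3LYP-D3(BJ)/def2-SVP, in electronic energy in the gas phase, raises the barrier, counted from the separated molecules, by 7.3 kcal/mol.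

The last single point on these structures yields a 21.4 kcal/mol barrier at ωB97X-D/def2-TZVP//B3LYP-D3(BJ)/def2-SVP in the gas phase, in electronic energy, above the separated molecules. Across the whole step it has a reaction energy of -47.9 kcal/mol at ωB97X-D/def2-TZVP//B3LYP-D3(BJ)/def2-SVP in the gas phase, in electronic energy, between the separate, relaxed molecules of the two sides. Going from B3LYP-D3(BJ)/def2-SVP to ωB97X-D/def2-TZVP//B3LYP-D3(BJ)/def2-SVP, in electronic energy in the gas phase, raises the barrier, counted from the separated molecules, by 8.7 kcal/mol.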